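In `CC(C)C[C:5]([N-:2][N+:3]#[C:8]C)=[O:9]>>CC(C)C[c:5]1[n:2][n:3][c:8](C)[o:9]1`, a methyl group sits on C8, and an isobutyl group, attached through its methylene carbon, sits on C5. The step drawn here, read from left to right, is a ring closure of an N-acyl nitrile imine to a 1,3,4-oxadiazole.

What is the molecule on the left? It is an open chain. C5 is a carbonyl carbon, double-bonded to O9 and single-bonded to N2. N2 bears a formal negative charge and is joined to N3, which bears a formal positive charge and is triple-bonded to C8.

What is the molecule on the right? It is a five-membered ring of two carbons, two nitrogens and one oxygen.

Which bonds are new, and which are gone? C8-O9 is the new bond, and it closes the ring. The drawing shows no bond that breaks.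

What becomes of the other bonds at these atoms? With the ring written in alternating single and double bonds, C5-O9 drops to a single bond and N2-C5 rises to a double bond. C8-N3, triple on the left, is a double bond on the right. The formal charges on N2 and N3 are gone from the product.

Reaction energies are differences between the reactant and the product, each at its lowest located minimum; the geometries come from B3LYP-D3(BJ)/def2-SVP and stay the same at both levels; all energies are electronic energies in the gas phase.

From B3LYP/def2-SVP to B3LYP-D3(BJ)/def2-SVP this step's reaction energy goes from -31.8 kcal/mol to -32.6 kcal/mol; the shift is -0.8 kcal/mol.

In this class, with 134 steps counted, the shift has a median of -0.9 kcal/mol, eight of ten from -1.0 kcal/mol to -0.5 kcal/mol; this step is among those counted and lies inside that span.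

Given a further step of the class, the reaction energy at B3LYP-D3(BJ)/def2-SVP is estimated as the one at B3LYP/def2-SVP less 0.9 kcal/mol; 0.4 kcal/mol is the margin (how far that span reaches from its median); what the margin covers is the shift's spread among the counted steps, not the error of either level.

On this step: -31.8 kcal/mol less 0.9 kcal/mol gives -32.7 kcal/mol; the value computed at B3LYP-D3(BJ)/def2-SVP is -32.6 kcal/mol, 0.1 kcal/mol away, inside the margin. On the same geometries the more reliable ωB97M-V/def2-TZVP gives this step a reaction energy of -41.2 kcal/mol.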